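`C[C:6](=[O:7])[N:8](Cc1ccccc1)[SiH3:4]>>C/[C:6]([O:7][SiH3:4])=[N:8]\Cc1ccccc1`

`C[C:6](=[O:7])[N:8](c1cccc(F)c1)[SiH3:4]>>C/[C:6]([O:7][SiH3:4])=[N:8]\c1cccc(F)c1`

Each of the two reactions drawn here, read from left to right, is a 1,3-shift of a silyl group from nitrogen to oxygen.

The single change between the two structures is the group on N8: a benzyl group in the benzyl member, a 3-fluorophenyl group in the 3-fluorophenyl member. Each reactant is an acetamide in which C6 carries a methyl group, a double bond to O7 and a single bond to N8, while N8 also bears the silyl group through Si4. In both reactions the Si4-O7 bond forms and the Si4-N8 bond breaks. In the same step the N8-C6 bond rises to a double bond and the C6-O7 bond drops to a single bond. The varied group stands directly on N8, an atom of the bond that breaks, and stays there in the product. In the benzyl member a methylene carbon joins N8 to an unsubstituted phenyl ring. In the 3-fluorophenyl member a ring carbon is bonded to N8 itself, and the fluorine stands meta to that carbon. Each product is a silyl imidate: C6 holds the methyl group, O7 with its silyl group, and a double bond to N8.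

For either member a barrier is the height above the reactant at its lowest located minimum; the kind of energy and the medium stay the same throughout: electronic energy, in the gas phase; the energies at both levels rest on the geometries optimised at B3LYP-D3(BJ)/def2-SVP; which barrier is the lower is said only for gaps over 1.0 kcal/mol. The benzyl member comes to a barrier of 14.1 kcal/mol at B3LYP-D3(BJ)/def2-SVP, the 3-fluorophenyl member to one of 12.2 kcal/mol; between the two lies a gap of 1.9 kcal/mol, the 3-fluorophenyl member being the lower. At ωB97M-V/def2-TZVP, the benzyl member has a barrier of 11.6 kcal/mol and the 3-fluorophenyl member one of 10.6 kcal/mol: the two lie 1.0 kcal/mol apart, too close to call. The benzyl member's barrier moves by -2.5 kcal/mol from B3LYP-D3(BJ)/def2-SVP to ωB97M-V/def2-TZVP, the 3-fluorophenyl member's by -1.6 kcal/mol; the 3-fluorophenyl member's barrier less the benzyl member's makes a gap of -1.9 kcal/mol before the change and of -1.0 kcal/mol after, a move of 0.9 kcal/mol. For the 244 pairs counted in this class, which 171 reactions make up, a single barrier moves by a median of 2.1 kcal/mol, the gap of a pair by a median of 0.4 kcal/mol, signs left aside; eight of ten gaps stay within 0.8 kcal/mol; of the 162 pairs whose gap is called at B3LYP-D3(BJ)/def2-SVP, the order at ωB97M-V/def2-TZVP is the same in 134, the reverse in none and too close to call in 28; the class's count takes in this pair too. For a further pair of this class, carry the gap over from B3LYP-D3(BJ)/def2-SVP to ωB97M-V/def2-TZVP unchanged and allow 0.8 kcal/mol, which covers eight cases of ten; a barrier by itself moves by 2.1 kcal/mol in the median, at least twice as far as a gap (0.4 kcal/mol); the 0.8 kcal/mol comes from the spread of the gaps' moves and says nothing of the error of either level. This pair's own move of the gap, 0.9 kcal/mol, lies beyond the 0.8 kcal/mol that covers eight cases of ten; and the order that is called at B3LYP-D3(BJ)/def2-SVP cannot be called at ωB97M-V/def2-TZVP.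

How often such an estimate holds was counted on some computed cases of the class; for further cases it may hold less often.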